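What sits at the reacting atoms, straight off the drawing: `COC[C@H:6](C)[OH:1].C/[CH:8]=[N:9]/C>>COC[C:6](C)=[O:1].C[CH2:8][NH:9]C`. The step drawn here, read from left to right, is an uncatalysed transfer of two hydrogens from an alcohol to an imine.

Left-hand molecule, `COC[C@H:6](C)[OH:1]`: C6 carries a methyl group, a methoxymethyl group, the hydroxyl oxygen O1 and the hydrogen H6. That makes four different substituents, and the drawing fixes the configuration at C6. H1 is the hydroxyl hydrogen on O1. The ether oxygen of the methoxymethyl group stands one carbon away from C6 and is no reacting atom; no bond in that chain changes. Right-hand molecule, `C/[CH:8]=[N:9]/C`: a small imine with a double bond between C8 and N9, drawn as the E form. C8 bears a methyl group and one hydrogen. N9 bears a methyl group and no hydrogen.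

So both hydrogens that change partners start on the alcohol, on the neighbouring atoms C6 and O1, and both end on the neighbouring atoms C8 and N9 of the imine. On the carbon side, H6-C6 breaks and H6-C8 forms. On the heteroatom side, O1-H1 breaks and H1-N9 forms. C6-O1 rises to a double bond. C8-N9 drops to a single bond. The methyl groups and the methoxymethyl group stay as drawn on both sides of the arrow.

New in the products: the ketone `COC[C:6](C)=[O:1]`, whose C6 has no hydrogen and is no longer a stereocentre, and the secondary amine `C[CH2:8][NH:9]C`, whose C8 is now a methylene carbon and whose N9 now bears a hydrogen.

Counted from the separated molecules; in this class two molecules meet at the saddle point; all at B3LYP-D3(BJ)/def2-SVP in the gas phase, the geometries and harmonic frequencies too. Zero-point energy is what a molecule's vibrations keep at absolute zero; a barrier takes in its change from starting point to saddle point. In electronic energy 20.3 kcal/mol, with zero-point energy 18.3 kcal/mol: this reaction's correction comes to -2.0 kcal/mol. In the 76 reactions counted for this class the median correction is -1.3 kcal/mol, four in five from -2.0 kcal/mol to -0.7 kcal/mol. For a further reaction of the class: its electronic barrier less 1.3 kcal/mol, margin 0.7 kcal/mol: enough in at least four of five counted reactions. Here: 20.3 kcal/mol less 1.3 kcal/mol leaves 19.0 kcal/mol, against 18.3 kcal/mol computed: 0.7 kcal/mol apart, inside the margin. On the same geometries the more reliable ωB97M-V/def2-TZVP gives this step an electronic barrier of 30.7 kcal/mol.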